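In `CC(C)(C)[C:3](=[O:7])[N-:1][N+:9]#[C:5]c1ccc(Cl)cc1>>CC(C)(C)[c:3]1[o:7][c:5](-c2ccc(Cl)cc2)[n:9][n:1]1` no bond has to break, and one new bond has to form, C5-O7. The step drawn here, read from left to right, is a ring closure of an N-acyl nitrile imine to a 1,3,4-oxadiazole. C3 carries the tert-butyl group and is double-bonded to O7. C3 is joined through N1, which bears the formal negative charge, to N9, which bears the formal positive charge. N9 is triple-bonded to C5, and C5 carries the para-chlorophenyl group. O7 and C5 are the two ends of one chain, so the new bond closes a ring. The product is a five-membered ring containing one oxygen atom and two nitrogen atoms, with a substituent on each of its two carbon atoms. As the ring is drawn, C3-O7 drops to a single bond, N1-C3 rises to a double bond, and C5-N9 is drawn double in place of triple.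

Several questions follow from these drawings. What separates O7 from C5 at the transition state? What has become of C3-O7, N1-C3 and C5-N9 there? What charges do the two meeting atoms carry on the way? How high is the barrier, and where does the step end?

Charges are IAO charges and bond orders are Wiberg bond orders in the IAO basis, at B3LYP-D3(BJ)/def2-SVP. The saddle point shows a C5-O7 distance of 2.31 Å at the transition state, and the closed ring has a C5-O7 distance of 1.36 Å at the product end of the path. The new link appears as C5-O7 with a bond order of 0.21 at the transition state, and C5-O7 stands at 16% of its change in bond order. Elsewhere in the chain stand N1-C3 with a bond order of 1.21, C5-N9 with a bond order of 2.20 and C3-O7 with a bond order of 1.63. The atoms that meet begin as C5 with a charge of 0.09 e at the reactant end of the path and O7 with a charge of -0.47 e. They then appear as C5 with a charge of 0.18 e at the transition state and O7 with a charge of -0.46 e. The transition state is early, and the path runs in one stage.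

The energies come next. The setting, unless another is named: electronic energy, ωB97M-V/def2-TZVP//B3LYP-D3(BJ)/def2-SVP, the gas phase, with a barrier measured from the minimum at the reactant end of the path. The calculation gives a 4.8 kcal/mol barrier at ωB97M-V/def2-TZVP//B3LYP-D3(BJ)/def2-SVP in the gas phase, in electronic energy, above the minimum at the reactant end of the path. What does a surrounding continuum do to this climb? At B3LYP-D3(BJ)/def2-SVP, in electronic energy, the SMD (solvation model based on density) continuum model of acetonitrile in place of the gas phase raises the barrier, counted from the reactant at its lowest located minimum, by 1.6 kcal/mol. The computed profile of the step ends with a reaction energy of -42.9 kcal/mol at ωB97M-V/def2-TZVP//B3LYP-D3(BJ)/def2-SVP in the gas phase, in electronic energy, between the minima at the two ends of the path.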